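Which bonds form and which break in the step `C[C:1](=O)[O:9]/[CH:4]=[CH:7]\[CH:3]=[N:5]\c1ccccc1>>C[C:1](=O)[N:5](c1ccccc1)/[CH:3]=[CH:7]\[CH:4]=[O:9]`, and what does the drawing place at the reacting atoms?

An acetyl group sits on O9, joined through its carbonyl carbon C1. A phenyl group sits on N5, the imine nitrogen. Between O9 and N5 stand three carbons, C4, C7 and C3, in that order along the chain.

As drawn, from left to right, this step is a 1,5-shift of an acyl group from oxygen to nitrogen.

The reactant is a single molecule with an enol ester at one end of that chain and an imine at the other: O9 links the acyl carbon C1 to the alkene carbon C4, and C3 is the imine carbon. The product is also a single molecule, with an amide at one end of the chain and an aldehyde at the other: N5 is the amide nitrogen, and C4 with O9 makes up the aldehyde group. The new bond is N5-C1, which joins the acyl carbon to nitrogen. The bond that is gone is O9-C1. C1 is a carbonyl carbon on both sides, in an ester on the left and in an amide on the right. N5 has two neighbours on the reactant side and three on the product side. Along the chain, N5-C3 drops to a single bond, C3-C7 rises to a double bond, C7-C4 drops to a single bond, and C4-O9 rises to a double bond.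

A single level serves throughout, B3LYP-D3(BJ)/def2-SVP in the gas phase, for geometries and harmonic frequencies too; throughout this class one molecule becomes another; both reaction energies are differences between the reactant and the product, each at its lowest located minimum, product side less reactant side; 298.15 K, every species an ideal gas at 1 atm. This step has an electronic reaction energy of -2.5 kcal/mol; in free energy it stands at -1.9 kcal/mol: a correction of +0.6 kcal/mol. +0.2 kcal/mol is the entropy term by itself: with the count of molecules unchanged, translation carries over and rotation nearly so; beside the entropy term stands +0.4 kcal/mol of zero-point energy and thermal enthalpy. Over all 14,077 computed steps in which one molecule becomes another, whatever their class, none larger than 26 non-hydrogen atoms, the corrections have their median at 0.0 kcal/mol; -1.7 kcal/mol to +2.8 kcal/mol holds four in five; so a step of no known class is estimated by its electronic reaction energy unchanged, with 2.8 kcal/mol as the margin. Among 156 counted steps of this class the median correction is +1.4 kcal/mol; +0.5 kcal/mol to +2.4 kcal/mol holds four in five; the step told here stands inside that range. For a further step of the class: add 1.4 kcal/mol to its electronic reaction energy to obtain the one in free energy; margin 1.0 kcal/mol, as far as that range reaches from the median; what the margin covers is the correction's spread, not the error of a reaction energy. Here the rule by the count of molecules leaves -2.5 kcal/mol as it stands, and the calculation gives -1.9 kcal/mol: a gap of 0.6 kcal/mol, inside that rule's margin of 2.8 kcal/mol. With the class known, -2.5 kcal/mol plus 1.4 kcal/mol comes to -1.1 kcal/mol, which leaves 0.8 kcal/mol to the computed -1.9 kcal/mol, inside the class's margin of 1.0 kcal/mol; here the coarser rule comes nearer.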